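Drawn as `C1CC1[N+:4](=[CH2:7])[O-:5].c1coc([C:6]#[N:8])n1>>c1coc([C:6]2=[N:8][CH2:7][N:4](C3CC3)[O:5]2)n1`, the step has to make two bonds, C7-N8 and O5-C6. No bond is lost outright in the drawing: C7-N4 drops to a single bond, and N8-C6 drops to a double bond. One partner, `[CH2:7]=[N+:4]([O-:5])C1CC1`, brings C7, N4 and O5, with a cyclopropyl group on N4. The other brings the cyano group, C6 and N8. The product `c1coc([C:6]2=[N:8][CH2:7][N:4](C3CC3)[O:5]2)n1` holds a five-membered ring of C6, N8, C7, N4 and O5.

One thing is changed between the two reactions: the group on C6. The oxazol-2-yl member starts from `[N:8]#[C:6]c1ncco1`, the 1,3-dioxolan-2-yl member from `[N:8]#[C:6]C1OCCO1`. The group stands on an atom that gains a bond, as C6 is one end of the forming O5-C6. N8, bonded to C6, gains the bond to C7. What does the exchange do to the barrier? What charge sits on C6 and on N8 at the saddle point? And where does each reaction end?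

Unless something else is named, an energy here is an electronic energy at ωB97M-V/def2-TZVP on geometries from B3LYP-D3(BJ)/def2-SVP in the gas phase, and a barrier is counted from the separated molecules. In the calculation, going from the oxazol-2-yl member to the 1,3-dioxolan-2-yl member lowers the barrier in electronic energy above the separated molecules at ωB97M-V/def2-TZVP//B3LYP-D3(BJ)/def2-SVP in the gas phase by 1.9 kcal/mol, from 11.9 kcal/mol to 10.0 kcal/mol.

The next thing to examine is the transition state of each member. By bond order is meant the Wiberg bond order in the IAO basis, by charge the IAO charge, at B3LYP-D3(BJ)/def2-SVP. Along the path, the transition state is central in both members. The new bond at C6 is O5-C6, and the other new bond is C7-N8. Which of the two has come further? On this point, C7-N8 and O5-C6 are about equally far along at the transition state of the oxazol-2-yl member. Set side by side, the two members are about the same in the mean share of their change in bond order that the two forming bonds have made, the charge on C7, the charge on O5 and the synchronicity, all at the transition state.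

For C6 itself, the optimised structures show C6 with a charge of 0.17 e at the transition state of the oxazol-2-yl member and C6 with a charge of 0.15 e at the transition state of the 1,3-dioxolan-2-yl member. Where does the step end? The calculation has it that the reaction energy in electronic energy between the separate, relaxed molecules of the two sides at ωB97M-V/def2-TZVP//B3LYP-D3(BJ)/def2-SVP in the gas phase for the oxazol-2-yl member, -31.4 kcal/mol, and that for the 1,3-dioxolan-2-yl member, -30.7 kcal/mol, are about the same. Computed once more, the barrier in electronic energy above the separated molecules at B3LYP-D3(BJ)/def2-SVP in the gas phase for the 1,3-dioxolan-2-yl member, 6.1 kcal/mol, is lower than that for the oxazol-2-yl member, 9.5 kcal/mol.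

That leaves N8, the atom taking up the bond to C7, and here the calculation finds that the charge on N8 at the transition state of the oxazol-2-yl member, -0.27 e, is more positive than that at the transition state of the 1,3-dioxolan-2-yl member, -0.34 e. Does the charge on N8 at the transition state go along with the barrier here?

In this pair the lower barrier in electronic energy above the separated molecules at ωB97M-V/def2-TZVP//B3LYP-D3(BJ)/def2-SVP in the gas phase goes with the more negative charge on N8 at the transition state.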